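The forecaster saw the two structures, the bonds that change, the level and the medium, and it saw no number of the calculation. We stand where it stood, with a marker and a drawing. Here is the step: `C/[CH:6]=[CH:4]\[CH:7]=[O:3].CO[C:2](C)=[CH2:5]>>CO[C@:2]1(C)[O:3][CH:7]=[CH:4][C@H:6](C)[CH2:5]1`. As drawn, from left to right, this step is a hetero-Diels-Alder reaction of a heterodiene with an alkene. Partner A is `C/[CH:6]=[CH:4]\[CH:7]=[O:3]`, which bears O3, C4, C6 and C7, and partner B is `[CH2:5]=[C:2](C)OC`, which bears C2 and C5.

Let us read the drawing slowly. C6 carries a methyl group, and C2 carries a methyl group and a methoxy group. Two bonds form, C6-C5 and O3-C2, so a ring of six atoms closes, running O3, C7, C4, C6, C5, C2. C7-O3 drops to a single bond, C6-C4 drops to a single bond and C5-C2 drops to a single bond, while C4-C7 rises to a double bond. C2 ends up carrying two oxygens, O3 and the methoxy oxygen.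

What would somebody with only this drawing expect? The forecaster reasoned that partner B was electron rich, with C5 as its nucleophilic end. It judged partner A to be electron poor, with C6 as the electrophilic site drained by conjugation with the carbonyl. C6-C5 should therefore be the bond that leads, formed well ahead of O3-C2. The forecaster thought O3 only weakly nucleophilic. It argued that the methyl and methoxy groups on C2 would discourage an advanced contact with O3. It reasoned that the methoxy oxygen would stabilise the cation-like character building at C2, so O3-C2 would have no need to be far along. The forecaster guessed a length for each forming bond, with O3-C2 much longer than C6-C5. It expected this pairing of partners to ease the barrier, and it expected the methyl on C6 and the cisoid shape needed by partner A to add cost. The forecaster concluded that a well-developed C6-C5 beside a barely started O3-C2 would make a central transition state.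

Now we turn to the calculation, and we begin with the geometry. Its saddle point has a single imaginary frequency of 412i cm-1. For the carbon-carbon bond we write down C6-C5 measuring 1.54 Å at the product end of the path and C6-C5 measuring 1.92 Å at the transition state. The forecast of 2.05 Å for C6-C5 turned out 0.13 Å too long, which counts as a hit. At the oxygen end of the ring we note O3-C2 measuring 1.43 Å at the product end of the path and O3-C2 measuring 2.95 Å at the transition state. The forecast of 2.65 Å for O3-C2 turned out 0.30 Å too short.

How far have the bonds come? A word on terms helps here: by bond order is meant the Wiberg bond order in the IAO basis, by charge the IAO charge, at B3LYP-D3(BJ)/def2-SVP. Inside partner A the optimised structure has a bond order of 1.33 for C4-C7 at the transition state, a bond order of 1.30 for C6-C4 and a bond order of 1.58 for C7-O3. Partner B shows a bond order of 1.34 for C5-C2. The two forming bonds stand at a bond order of 0.55 for C6-C5 and a bond order of 0.07 for O3-C2. C6-C5 has made 55% of its change in bond order, and O3-C2 has made 8% of its change in bond order. On average the two forming bonds stand at 32% of their change in bond order, and the calculation assigns a synchronicity of 0.25 at the transition state. The blind forecast that the transition state would be central does not hold: the saddle point is early.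

We can also watch the motion at the saddle point. C6-C5 makes up 96% of the stretching of the two forming bonds in the imaginary mode, and O3-C2 makes up 4% of the stretching of the two forming bonds in the imaginary mode. Along the path C6-C5 changes before O3-C2, and along the path the bonds change in one stage.

Next we follow the charge. Partner B has given up 0.36 e of charge at the transition state, and partner A has taken up 0.36 e of charge at the transition state. On the orbital side we note the HOMO of partner B at -6.0 eV at B3LYP-D3(BJ)/def2-SVP and the LUMO of partner A at -1.9 eV at B3LYP-D3(BJ)/def2-SVP. The gap from the HOMO of partner A to the LUMO of partner B at B3LYP-D3(BJ)/def2-SVP, 7.7 eV, is larger than the gap from the HOMO of partner B to the LUMO of partner A at B3LYP-D3(BJ)/def2-SVP, 4.1 eV.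

That leaves the energy, and we fix our terms for it: energies are given in electronic energy at B3LYP-D3(BJ)/def2-TZVP//B3LYP-D3(BJ)/def2-SVP in the gas phase and a barrier is counted from the separated molecules, unless something else is named. From the two partners to the ring, the calculation arrives at a reaction energy that comes to -24.1 kcal/mol in electronic energy between the separate, relaxed molecules of the two sides at B3LYP-D3(BJ)/def2-TZVP//B3LYP-D3(BJ)/def2-SVP in the gas phase. Then we ask what the climb costs. The electronic distortion energy of partner B at B3LYP-D3(BJ)/def2-SVP in the gas phase, 17.9 kcal/mol, is smaller than that of partner A, 20.7 kcal/mol. The 20.7 kcal/mol of electronic energy to distort partner A, the 17.9 kcal/mol of electronic energy to distort partner B and the electronic interaction energy of -24.0 kcal/mol between them add up to the barrier of 14.6 kcal/mol in electronic energy above the separated molecules at B3LYP-D3(BJ)/def2-SVP in the gas phase. For the barrier itself we write a barrier that comes to 18.6 kcal/mol in electronic energy above the separated molecules at B3LYP-D3(BJ)/def2-TZVP//B3LYP-D3(BJ)/def2-SVP in the gas phase. The blind forecast of 17.5 kcal/mol for the barrier in electronic energy above the separated molecules at B3LYP-D3(BJ)/def2-TZVP//B3LYP-D3(BJ)/def2-SVP in the gas phase turned out 1.1 kcal/mol too low, which counts as a hit. With the geometries unchanged, a better level, ωB97M-V/def2-TZVP, gives this step a barrier of 21.0 kcal/mol and a reaction energy of -33.0 kcal/mol.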